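The bonds to be made and broken are read from the labelled reaction `C[N-:4][N+:8]#[C:9]c1ccc(F)cc1.C1[CH:2]=[CH:3]1>>C[N:4]1[N:8]=[C:9](c2ccc(F)cc2)[C@H:2]2C[C@@H:3]12`. The step drawn here, read from left to right, is a 1,3-dipolar cycloaddition of a nitrile imine to an alkene. The nitrile imine `C[N-:4][N+:8]#[C:9]c1ccc(F)cc1` is an open chain of three heavy atoms, N4, N8 and C9: N4 carries a methyl group and a formal negative charge, N8 carries a formal positive charge, and a triple bond joins N8 to C9, which bears a para-fluorophenyl group. The alkene `[CH:3]1=[CH:2]C1` is cyclopropene, a three-membered carbon ring in which a double bond joins C2 to C3 and the third ring atom is a methylene group. Two bonds form: C9-C2 joins the aryl-bearing end of the chain to one alkene carbon, and N4-C3 joins the methylated end to the other. C2-C3 drops to a single bond, and C9-N8 drops to a double bond. No pair of atoms bonded on the left stands unbonded on the right. The product `C[N:4]1[N:8]=[C:9](c2ccc(F)cc2)[C@H:2]2C[C@H:3]21` is one neutral bicyclic molecule, with no formal charge drawn on N4 or N8: a five-membered ring of N4, N8, C9, C2 and C3 shares the C2-C3 edge with the three-membered ring. C2 and C3 are drawn as stereocentres, each with one hydrogen and a defined configuration. The two reaction energies told here are taken between the separate, relaxed molecules of the two sides, as the product side's energy less the reactant side's; geometries, harmonic frequencies and energies are all computed at B3LYP-D3(BJ)/def2-SVP in the gas phase; throughout this class two molecules become one; 298.15 K, every species an ideal gas at 1 atm. This step's reaction energy: -93.3 kcal/mol in electronic energy, -73.5 kcal/mol in free energy; the correction is +19.8 kcal/mol. +15.7 kcal/mol is the entropy term by itself: two freely moving molecules have become one, which trades translation and rotation for vibration; beside the entropy term stands +4.1 kcal/mol of zero-point energy and thermal enthalpy. Across all classes, over 22,021 computed steps in which two molecules become one (none larger than 28 non-hydrogen atoms), the corrections have their median at +18.1 kcal/mol; +16.1 kcal/mol to +19.7 kcal/mol holds four in five; for a similar step of a class not counted here: add 18.1 kcal/mol to its electronic reaction energy; margin 2.0 kcal/mol. The margin is too narrow for some kinds of joining, though, whose correction is only about 15 kcal/mol. In this one class 324 steps are counted: median correction +19.0 kcal/mol, four fifths of them between +18.1 kcal/mol and +20.4 kcal/mol; this step lies inside that range. The reaction energy in free energy of a further step of this class is estimated by its electronic reaction energy plus 19.0 kcal/mol, the margin being 1.4 kcal/mol, as far as that range reaches from the median; the two margins come from how far the corrections scatter; the error of the level itself is in neither. On this step the coarser rule gives -75.2 kcal/mol against -73.5 kcal/mol computed: 1.7 kcal/mol apart, inside the coarser rule's margin of 2.0 kcal/mol. By the class's median, -93.3 kcal/mol plus 19.0 kcal/mol, the estimate for this step is -74.3 kcal/mol: a gap of 0.8 kcal/mol to the computed -73.5 kcal/mol, inside the class's margin of 1.4 kcal/mol; here the class's rule comes nearer.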